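Start with the drawing of `CC[C@@:5]1(C2CC2)[CH2:8][C:1](=O)[O:3]1`. It is a four-membered ring with an ester group built into it: both the carbonyl carbon and the single-bonded ester oxygen are ring members. Walk around the ring. C5 carries an ethyl group and a cyclopropyl group and has no hydrogen. Next to it stands C8, a methylene with nothing else on it. Then comes C1, the carbonyl carbon with its oxygen outside the ring, and then O3, bonded to both C1 and C5.

The ring has four bonds, and they pair off as opposite sides. Cut one pair and the ring falls into two small pieces; cut the other pair and it falls into two different pieces. That gives the fork, `CC[C@@:5]1(C2CC2)[CH2:8][C:1](=O)[O:3]1>>CC[C:5](C1CC1)=[CH2:8].O=[C:1]=[O:3]` on one side and `CC[C@@:5]1(C2CC2)[CH2:8][C:1](=O)[O:3]1>>CC[C:5](C1CC1)=[O:3].O=[C:1]=[CH2:8]` on the other.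

On the loss of carbon dioxide path, C8-C1 breaks and C5-O3 breaks, while C8-C5 rises to a double bond and O3-C1 rises to a double bond. The products are the alkene `C=C(CC)C1CC1` and `O=C=O`.

On the loss of a ketene path, C8-C5 breaks and O3-C1 breaks, while C8-C1 rises to a double bond and C5-O3 rises to a double bond. The products are the ketone `CCC(=O)C1CC1` and `C=C=O`. The same four ring bonds are involved on both paths, with their roles swapped.

Three things are open. How far has each bond moved at the top of each path? How high is each barrier? Where do the two transition states differ?

To follow the bonds, the bond orders are of Wiberg's kind, in the IAO basis, at B3LYP-D3(BJ)/def2-SVP. Take the loss of carbon dioxide path and its two breaking bonds. C5-O3 has made 84% of its change in bond order at the transition state of the loss of carbon dioxide path, and C8-C1 has made 32% of its change in bond order. On average the two breaking bonds stand at 58% of their change in bond order.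

For the heights of the paths, the level is ωB97M-V/def2-TZVP//B3LYP-D3(BJ)/def2-SVP in the gas phase and the energies are given in electronic energy, unless something else is named; a barrier is counted from the reactant at its lowest located minimum. This path has a barrier of 31.4 kcal/mol in electronic energy above the reactant at its lowest located minimum at B3LYP-D3(BJ)/def2-SVP in the gas phase on the loss of carbon dioxide path.

Now the loss of a ketene path, with C8-C5 and O3-C1 as its breaking bonds. C8-C5 has made 68% of its change in bond order at the transition state of the loss of a ketene path, and O3-C1 has made 45% of its change in bond order. On average the two breaking bonds stand at 56% of their change in bond order. This path has a barrier of 48.2 kcal/mol in electronic energy above the reactant at its lowest located minimum at B3LYP-D3(BJ)/def2-SVP in the gas phase on the loss of a ketene path.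

Which way does the ring open in the calculation? The loss of carbon dioxide path is favoured over the loss of a ketene path, of the paths computed. As for the size of the gap, going from the loss of a ketene path to the loss of carbon dioxide path lowers the barrier in electronic energy above the reactant at its lowest located minimum at ωB97M-V/def2-TZVP//B3LYP-D3(BJ)/def2-SVP in the gas phase by 17.3 kcal/mol, from 52.9 kcal/mol to 35.6 kcal/mol.

How do the two sides of each reaction compare? The reaction energy in electronic energy between the separate, relaxed molecules of the two sides at ωB97M-V/def2-TZVP//B3LYP-D3(BJ)/def2-SVP in the gas phase on the loss of carbon dioxide path, -3.9 kcal/mol, is lower than that on the loss of a ketene path, 26.2 kcal/mol.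

Now the transition states side by side. How far have the breaking bonds come overall? The mean share of their change in bond order that the two breaking bonds have made at the transition state of the loss of a ketene path, 56%, and that at the transition state of the loss of carbon dioxide path, 58%, are about the same. Where on its path does each transition state stand? The transition state is central in both paths. How evenly do the two breaking bonds move on each path? The synchronicity at the transition state of the loss of a ketene path, 0.79, is larger than that at the transition state of the loss of carbon dioxide path, 0.56.

One more look at the drawing helps here. C5, the carbon with the ethyl and cyclopropyl groups, is an end of C5-O3 and of C8-C5, and C1, the carbonyl carbon, is an end of C8-C1 and of O3-C1. Which bond has moved further on each path? At the transition state of the loss of carbon dioxide path, C5-O3 is further along than C8-C1, and C8-C5 is further along than O3-C1 at the transition state of the loss of a ketene path.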